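`O[CH:8]=[O:6].CC(C[CH3:2])NN`

The ring of four reacting atoms at the saddle point, C2, H2, O6 and C8, belongs to the step `O[CH:8]=[O:6].CC(C[CH3:2])NN>>CC(C[CH2:2][CH:8](O)[OH:6])NN`. The steps of one class all share one pattern of changing bonds between the same elements; in this step a carbon-carbon bond forms, a hydrogen-oxygen bond forms, a carbon-hydrogen bond breaks and a carbon-oxygen double bond becomes a single bond; the members are steps that start from two molecules, taken from a public data set and computed anew. Of a structure only the changing bonds, and which of them have an atom in common, decide on membership; 10 non-hydrogen atoms is the largest member's size. One molecule, `[O:6]=[CH:8]O`, is formic acid: its carbon C8 carries a hydrogen, a hydroxyl group and the doubly bonded oxygen O6. The other, `[CH3:2]CC(C)NN`, is sec-butylhydrazine, drawn with a hydrazine group on a carbon that also bears a hydrogen, a methyl group and an ethyl group. C2 is the methyl carbon of that ethyl group, bonded to one methylene carbon and three hydrogens, and H2 is one of those hydrogens. Neither molecule bears a formal charge as drawn. At H2, the C2-H2 bond breaks and the O6-H2 bond forms. Between the two carbons, the C8-C2 bond forms, which joins the molecules, and C8-O6 drops to a single bond. The product, `CC(C[CH2:2][CH:8](O)[OH:6])NN`, is one molecule with a chain of five carbons: C8 now bears O6, whose hydrogen is H2, another hydroxyl group, a hydrogen and C2, and C2 is a methylene carbon bonded to two hydrogens. B3LYP-D3(BJ)/def2-SVP for energies, geometries and harmonic frequencies alike, ideal gases at 298.15 K and 1 atm each; in this class two molecules meet at the saddle point, and barriers count from the separated molecules. To the electronic barrier are added the changes in zero-point energy and thermal enthalpy and the entropy term, which is minus the temperature times the change in entropy. This step's barrier: 66.8 kcal/mol in electronic energy, 77.5 kcal/mol in free energy; the correction is +10.7 kcal/mol. Two molecules become one unit at the saddle point, so free motion turns into vibration: the entropy term alone comes to +13.9 kcal/mol. +9.3 kcal/mol is the median correction over 86 of the class's steps, and +7.4 kcal/mol to +10.7 kcal/mol holds four in five of them; the step told here lies at the upper end of that range. With 9.3 kcal/mol added, the electronic barrier met the barrier in free energy within 1.9 kcal/mol in at least four of five counted steps; the same serves for a further step of the class. The rule's answer for this step is 76.1 kcal/mol, the calculated barrier 77.5 kcal/mol; they part by 1.4 kcal/mol: inside the margin.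

How often such an estimate holds was counted on some computed cases of the class; for further cases it may hold less often.

With the geometries unchanged, a better level, ωB97M-V/def2-TZVP, gives this step an electronic barrier of 74.2 kcal/mol.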